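`O=C1CC[N+:2](=[CH2:9])[N-:6]1.CC[C:4]#[C:3]C>>CC[C:4]1=[C:3](C)[N:6]2C(=O)CC[N:2]2[CH2:9]1`

`O=C1CC[N+:2](=[CH2:9])[N-:6]1.C[C:3]#[C:4]CO>>C[C:3]1=[C:4](CO)[CH2:9][N:2]2CCC(=O)[N:6]21`

Each of the two reactions drawn here, read from left to right, is a 1,3-dipolar cycloaddition of an azomethine imine to an alkyne.

The ethyl member and the hydroxymethyl member share one azomethine imine: a five-membered ring of two nitrogens, two methylene carbons and a carbonyl carbon. N6 carries the formal negative charge and is bonded to the carbonyl carbon; N2 carries the formal positive charge and is double-bonded to the exocyclic methylene carbon C9. The partner in each reaction is an internal alkyne with the triple bond C4-C3, and C3 bears a methyl group in both. Two bonds form in the same step of both reactions: C9-C4 and N6-C3. C9-N2 drops to a single bond, C4-C3 drops to a double bond, and no bond breaks. The one group that is changed stands on C4: an ethyl group in the ethyl member, a hydroxymethyl group in the hydroxymethyl member. C4 is itself a reacting atom, the one that gains the new bond to C9, and the group sits directly on it. Each product is a bicycle of two five-membered rings that share the bond between the two nitrogens: the original ring, and a new ring of N2, C9, C4, C3 and N6 that holds the double bond between C3 and C4.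

Both levels use one set of geometries, optimised at B3LYP-D3(BJ)/def2-SVP; at 1.0 kcal/mol or less a gap counts as too close to call; electronic energy and the gas phase apply to every barrier here; either member's barrier starts from the separated molecules. At B3LYP-D3(BJ)/def2-SVP the calculation gives 6.1 kcal/mol for the ethyl member and 3.0 kcal/mol for the hydroxymethyl member; between the two lies a gap of 3.1 kcal/mol, the hydroxymethyl member being the lower. The ethyl member's barrier stands at 10.9 kcal/mol and the hydroxymethyl member's at 8.6 kcal/mol at ωB97M-V/def2-TZVP, a gap of 2.3 kcal/mol with the hydroxymethyl member as the lower. Going from B3LYP-D3(BJ)/def2-SVP to ωB97M-V/def2-TZVP, the barrier of the ethyl member moves by +4.8 kcal/mol, that of the hydroxymethyl member by +5.6 kcal/mol; the gap between the two, counted as the hydroxymethyl member's barrier less the ethyl member's, changes from -3.1 kcal/mol to -2.3 kcal/mol, by 0.8 kcal/mol. For the 150 pairs counted in this class, which 171 reactions make up, by size, the median move is 5.2 kcal/mol for a barrier and 0.3 kcal/mol for a gap, and eight gaps of ten move by 0.8 kcal/mol or less; 104 of the pairs have a gap that is called at B3LYP-D3(BJ)/def2-SVP: at ωB97M-V/def2-TZVP the order is kept in 97 of these, turned round in none and too close to call in 7; the class's count takes in this pair too. For a further pair of this class, the gap at ωB97M-V/def2-TZVP is estimated as the gap at B3LYP-D3(BJ)/def2-SVP, plus or minus 0.8 kcal/mol in eight cases of ten; a barrier by itself moves by 5.2 kcal/mol in the median, at least twice as far as a gap (0.3 kcal/mol); none of these numbers says how accurate either level is. With 0.8 kcal/mol, the move of this pair's gap lies within the allowance of 0.8 kcal/mol; the pair's order holds: the hydroxymethyl member has the lower barrier at B3LYP-D3(BJ)/def2-SVP and at ωB97M-V/def2-TZVP.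

How often such an estimate holds was counted on some computed cases of the class; for further cases it may hold less often.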